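`CO[B:5](OC)[C@@H:4]1[CH:9]=[CH:6][C:2](c2ccco2)=[CH:7]1`

B5-C9 has to be made and B5-C4 has to be broken in `CO[B:5](OC)[C@@H:4]1[CH:9]=[CH:6][C:2](c2ccco2)=[CH:7]1>>CO[B:5](OC)[C@H:9]1[CH:4]=[CH:7][C:2](c2ccco2)=[CH:6]1`. As drawn, from left to right, this step is a [1,5]-sigmatropic shift of a boryl group around a cyclopentadiene ring. The two sides of this step are mirror images of one molecule, which a drawing without stereo marks does not show: the step is degenerate. The reactant has a five-membered ring of the carbon atoms C4, C9, C6, C2 and C7. C4 is its one saturated ring carbon: it carries a hydrogen and the boron atom B5, and within the ring it is bonded to C9 and to C7. B5 holds two methoxy groups, each joined through its oxygen, and the bond to C4 is its third. The other four ring carbons form a diene, with the double bonds C9-C6 and C2-C7 joined through the single bond C6-C2. C9, C6 and C7 each carry one hydrogen. C2 carries a furan ring instead, attached through the furan carbon next to the furan oxygen. The carbon that receives boron, C9, is a direct ring neighbour of C4. In the product, C9 is the saturated ring carbon, bearing B5 and a hydrogen, and C4 is a doubly bonded ring carbon with a hydrogen as its one substituent. C4-C7 rises to a double bond and C6-C2 rises to a double bond. C9-C6 drops to a single bond, and C2-C7 drops to a single bond. Barriers from the reactant at its lowest located minimum, in electronic energy, in the gas phase, on geometries optimised at B3LYP-D3(BJ)/def2-SVP. At B3LYP-D3(BJ)/def2-SVP this step's barrier is 16.2 kcal/mol, at ωB97M-V/def2-TZVP 15.8 kcal/mol: a move by -0.4 kcal/mol. Eight of ten of the 61 steps of its class computed alike show a move between -2.2 kcal/mol and -0.4 kcal/mol, with a median of -1.1 kcal/mol: this step lies at the upper edge of that span. For a next step of this class computed alike, add the class's median to its barrier at B3LYP-D3(BJ)/def2-SVP and allow 1.1 kcal/mol either way for the barrier at ωB97M-V/def2-TZVP: of the steps counted, eight of ten or more bear that out. Left as it stands, this step's 16.2 kcal/mol at B3LYP-D3(BJ)/def2-SVP lies 0.4 kcal/mol from its barrier at ωB97M-V/def2-TZVP; the sum with the median, 15.1 kcal/mol, is 0.7 kcal/mol off, within the allowance; here the barrier at B3LYP-D3(BJ)/def2-SVP taken as it is lies nearer than the sum. None of the 61 steps counted is this step.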